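`O=c1o[cH:2][cH:4][cH:9][cH:3]1.C[C:7](Br)=[CH2:6]`

Bonds to make: C3-C6 and C2-C7; bonds to break: none, as this drawing of the step has it: `O=c1o[cH:2][cH:4][cH:9][cH:3]1.C[C:7](Br)=[CH2:6]>>C[C@@:7]1(Br)[C@H:2]2OC(=O)[C@H:3]([CH:9]=[CH:4]2)[CH2:6]1`. The step drawn here, read from left to right, is a Diels-Alder reaction of a 2-pyrone with an alkene.

On the left, `O=c1[cH:3][cH:9][cH:4][cH:2]o1` is a six-membered ring of one oxygen and five carbons: the unlabelled carbonyl carbon, then C3, C9, C4 and C2 in turn back to the ring oxygen, each of those four with one hydrogen. `[CH2:6]=[C:7](C)Br` is the alkene, with a methylene end at C6 and both a bromine and a methyl group on C7. On the right stands a single molecule, `C[C@:7]1(Br)[CH2:6][C@H:3]2[CH:9]=[CH:4][C@@H:2]1OC2=O`, a bridged bicyclic lactone. C2 and C3 are its bridgeheads, joined by three two-atom bridges: the ring oxygen with the carbonyl carbon, C4 with C9, and C7 with C6. C6-C7 drops to a single bond, as do C3-C9 and C4-C2, and C9-C4 rises to a double bond. C2 now carries the ring oxygen, C4, C7 and its hydrogen; C3 carries the carbonyl carbon, C9, C6 and its hydrogen. C6 is a methylene group between C3 and C7, and C7 bears bromine, methyl, C2 and C6.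

One set of geometries, optimised at B3LYP-D3(BJ)/def2-SVP, serves both levels; reaction energies are differences between the separate, relaxed molecules of the two sides; electronic energies in the gas phase are used throughout. This step's reaction energy is -15.5 kcal/mol at B3LYP/def2-SVP and -25.6 kcal/mol at B3LYP-D3(BJ)/def2-SVP; the shift is -10.1 kcal/mol. Over 317 counted steps of this class, the median shift is -10.4 kcal/mol and eight of ten fall between -12.2 kcal/mol and -8.8 kcal/mol; among those counted, this step lies inside that span. For a further step in this class, take 10.4 kcal/mol off its reaction energy at B3LYP/def2-SVP to estimate the one at B3LYP-D3(BJ)/def2-SVP, give or take 1.8 kcal/mol (how far that span reaches from its median); it is the shift's spread that the margin measures: how near either level comes to the true value is another matter. Applied to this step, the rule turns -15.5 kcal/mol into -25.9 kcal/mol (less 10.4 kcal/mol), against -25.6 kcal/mol at B3LYP-D3(BJ)/def2-SVP; the difference, 0.3 kcal/mol, is inside the margin.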